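The forecaster thought first of a four-centre exchange and expected it to be costly. I retell that reasoning before I look at any number.

I read the structures myself. The reactant is `N#[C:7][CH2:8]C[C:1](=O)[NH2:6]`. The products are `O=[C:1]1C[CH2:8]1` and `N#[C:7][NH2:6]`. Four bonds change. C8-C1 forms. N6-C7 forms. C8-C7 breaks. C1-N6 breaks. The four reacting atoms make a ring of four atoms at the transition state. C8-C1 closes a ring of three carbons in the product.

Now the forecaster's argument. The forecaster reasoned that the nitrogen lone pair is shared with the carbonyl group in the reactant, and it reasoned that this stabilisation would have to be given up. It expected the cyano carbon to have to bend. It expected the three-carbon chain to be squeezed toward a small ring. The forecaster judged that nothing in the molecule would assist the exchange. It expected the product side to stand above the reactant in energy. The forecaster concluded that the barrier should be very high. It also expected a late transition state, one that would look like the products. The forecaster pictured the bond from the carbonyl carbon to nitrogen as already long there. It expected the new bond from nitrogen to the cyano carbon to be already fairly short, because the cyano carbon would begin to bend early.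

That is the forecast. I turn to the calculation, geometry first.

The calculation gives lengths of 1.96 Å for C8-C1 and 1.41 Å for N6-C7 and 2.33 Å for C8-C7 and 1.78 Å for C1-N6 at the transition state.

Next I want bond orders. A word on their meaning: the bond orders are of Wiberg's kind, in the IAO basis and the charges are IAO charges, at B3LYP-D3(BJ)/def2-SVP on the data set's geometries. For the two forming bonds, the bond order of N6-C7 at the transition state, 0.99, is larger than that of C8-C1, 0.40. For the two breaking bonds, the bond order of C8-C7 at the transition state, 0.22, is smaller than that of C1-N6, 0.52.

How far has each bond come? I take the cyano carbon's two bonds: N6-C7 has made 81% of its change in bond order at the transition state, and C8-C7 has made 79% of its change in bond order. I take the carbonyl carbon's two bonds: C8-C1 has made 40% of its change in bond order, and C1-N6 has made 57% of its change in bond order. Over the whole set, on average the four forming and breaking bonds stand at 64% of their change in bond order.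

The charges come next. The calculation gives a charge of -0.47 e on C8 and a charge of 0.42 e on C1. It gives a charge of -0.32 e on N6 and a charge of 0.17 e on C7.

Now the energies. I fix the convention: unless something else is named, an energy here is an electronic energy at B3LYP-D3/TZVP in the gas phase, and a barrier is counted from the reactant as the data set optimised it on its own. The RGD1 data set reports no path followed from this saddle point at a DFT level; it assigned the saddle point to this reaction with a trained classifier; the energies, at B3LYP-D3/TZVP, are the set's own, and the bond orders and charges are ours, at B3LYP-D3(BJ)/def2-SVP on the set's geometries.

How high is the climb? The calculation gives a barrier in electronic energy at B3LYP-D3/TZVP in the gas phase (above the reactant as the data set optimised it on its own) that comes to 116.9 kcal/mol. Where do the products stand? The calculation gives a 66.4 kcal/mol reaction energy in electronic energy at B3LYP-D3/TZVP in the gas phase (between the molecules of the two sides, each as the data set optimised it on its own). For the way back it gives a reverse barrier in electronic energy at B3LYP-D3/TZVP in the gas phase (above the separate products, each as the data set optimised it on its own) that comes to 50.5 kcal/mol.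

I go through the verdicts, item by item. On the position of the saddle point: the blind forecast that the transition state would be late holds: the saddle point is late. On the forming bond to nitrogen: the blind forecast of 1.75 Å for N6-C7 at the transition state came out 0.34 Å too long. On the breaking bond to nitrogen: the forecast of 2.05 Å for C1-N6 came out 0.27 Å too long. On the barrier: the blind forecast of 88.0 kcal/mol for the barrier in electronic energy at B3LYP-D3/TZVP in the gas phase (above the reactant as the data set optimised it on its own) came out 28.9 kcal/mol too low.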